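`C/[C:6](c1ccc(Cl)cc1)=[S+:7]\[O-:8].FC(F)(F)[C:1]#[CH:9]`

Two bonds have to be made: C6-C1 forms between the carbon end of the sulfur-containing reactant and the substituted carbon of the triple bond, and O8-C9 forms between the oxygen end of that reactant and the terminal carbon of the triple bond. In the same step, C6-S7 drops from a double bond to a single bond and C1-C9 drops from a triple bond to a double bond. S7-O8 is drawn as a single bond on both sides of the arrow, and no bond is drawn as broken. The whole reaction is `C/[C:6](c1ccc(Cl)cc1)=[S+:7]\[O-:8].FC(F)(F)[C:1]#[CH:9]>>C[C@@:6]1(c2ccc(Cl)cc2)[S:7][O:8][CH:9]=[C:1]1C(F)(F)F`.

The sulfur-containing reactant, `C/[C:6](c1ccc(Cl)cc1)=[S+:7]\[O-:8]`, is the S-oxide of para-chlorothioacetophenone. Its chain of reacting atoms runs from C6 through S7 to O8, with a formal positive charge on S7 and a formal negative charge on O8. C6 carries a methyl group and a para-chlorophenyl ring; as drawn, the methyl group stands cis to O8 and the ring stands trans to it. The other reactant, `FC(F)(F)[C:1]#[CH:9]`, is trifluoropropyne, a terminal alkyne: C1 carries the trifluoromethyl group and C9 carries the hydrogen.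

The product, `C[C@@:6]1(c2ccc(Cl)cc2)[S:7][O:8][CH:9]=[C:1]1C(F)(F)F`, is a five-membered ring in which sulfur and oxygen are neighbours. Its atoms run C6, S7, O8, C9, C1 and back to C6, and S7 and O8 are neutral as drawn. The methyl group and the para-chlorophenyl ring both stay on C6, which now also holds S7 and C1 and is a stereocentre, drawn as one configuration. The trifluoromethyl group stays on C1, directly beside C6. The hydrogen stays on C9, directly beside O8. The one double bond of the ring lies between C1 and C9.

As drawn, this reaction is a 1,3-dipolar cycloaddition of a sulfine (a thiocarbonyl oxide) to an alkyne; a card of that class is counted over 33 such reactions that we have computed ourselves, each with a path that joins its two ends; all of them are computed here along the path that bonds the substituted carbon of the alkyne to the carbon end of the dipole, and vary in the group trans to the oxygen on the thiocarbonyl S-oxide's methyl-bearing carbon and in the group on the triple bond; the card was counted without this reaction, of which the same holds. At ωB97M-V/def2-TZVP//B3LYP-D3(BJ)/def2-SVP in the gas phase, all energies are electronic; a barrier counts from the separated molecules. On the card the middle eight tenths of the barriers run from 17.0 kcal/mol to 23.7 kcal/mol, around a median of 19.5 kcal/mol: that median is the estimate for this reaction. As an estimate for a member left out, the median of the others has a mean absolute error of 1.9 kcal/mol; for 64% of the members it lies within two kcal/mol. For this reaction the calculation gives a barrier of 17.1 kcal/mol. This barrier lies at the lower edge of the span in which eight of ten of the card's barriers lie. The estimate missed by 2.4 kcal/mol, too high; that is about as large as the card's mean error of 1.9 kcal/mol. At the saddle point, for C6-C1 eight of ten of the card's reactions have 2.32 Å to 2.54 Å; their median, the estimate, is 2.41 Å, and the calculation gives 2.40 Å, 0.01 Å from it; for O8-C9 eight of ten of the card's reactions have 1.90 Å to 2.04 Å; their median, the estimate, is 1.97 Å, and the calculation gives 1.99 Å, 0.02 Å from it. C6-C1 is the longer of the two forming bonds in the card's estimate and in the calculation alike. By how far its bonds have changed, this is an early transition state.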